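`c1ccc([C:2](c2ccccn2)=[CH:9][CH2:3][N:5]=[N+:6]=[N-:7])nc1`

Student: How does the azide get from C3 over to C2 in this molecule, and what does the calculation say about that step?

Tutor: Let's begin with the drawing, `c1ccc([C:2](c2ccccn2)=[CH:9][CH2:3][N:5]=[N+:6]=[N-:7])nc1>>c1ccc([C:2](c2ccccn2)([N:7]=[N+:6]=[N-:5])[CH:9]=[CH2:3])nc1`. On the left, C2 carries two pyridine rings, each attached through the ring carbon next to the ring nitrogen, and C2 is double-bonded to C9. C9 is joined to C3, a methylene carbon, and C3 holds the azide through N5. The azide chain runs N5, N6, N7, with N7 at its free end. On the right, C2 still has both rings, but it also holds the azide, now through N7, and N5 has become the free end. C9 and C3 make up a terminal vinyl group.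

The step drawn here, read from left to right, is a [3,3]-sigmatropic shift of an allylic azide (Winstein rearrangement).

Now count the changes. One bond has to form, N7-C2, and one has to break, N5-C3. In the drawing, C3-C9 rises to a double bond and C9-C2 drops to a single bond. Neither pyridine ring changes its bonds as drawn. What the drawing leaves open is the timing. Do N7-C2 and N5-C3 move in step, or does one run ahead? And how high is the pass between the two ends?

Take the geometry of the pass. The transition state has N7-C2 at 2.14 Å and N5-C3 at 2.25 Å at the transition state. For comparison, the end structures have N5-C3 measuring 1.48 Å at the reactant end of the path and N7-C2 measuring 1.48 Å at the product end of the path.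

Lengths alone leave us asking how far each bond has come. Bond orders are Wiberg bond orders in the IAO basis and charges are IAO charges, at B3LYP-D3(BJ)/def2-SVP. The saddle point has a bond order of 0.33 for N7-C2 at the transition state and a bond order of 0.27 for N5-C3. The carbon chain between those two bonds has a bond order of 1.56 for C3-C9 and a bond order of 1.33 for C9-C2. On the progress of each bond, N7-C2 stands at 35% of its change in bond order, and N5-C3 stands at 72% of its change in bond order. The two forming and breaking bonds have made 54% of their change in bond order on average, and the saddle point is central.

What about the sequence? In the calculation, along the path N5-C3 changes before N7-C2. The path has a single stage, and the step carries a synchronicity of 0.66 at the transition state.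

How high is the climb, then? Barriers are counted from the reactant at its lowest located minimum; unless something else is named they are given in electronic energy, in the gas phase, at M06-2X/def2-TZVP//B3LYP-D3(BJ)/def2-SVP. The climb comes out as a 30.9 kcal/mol barrier in electronic energy above the reactant at its lowest located minimum at M06-2X/def2-TZVP//B3LYP-D3(BJ)/def2-SVP in the gas phase.

And where does the step end? It ends with a reaction energy of 4.4 kcal/mol in electronic energy between the separate, relaxed molecules of the two sides at M06-2X/def2-TZVP//B3LYP-D3(BJ)/def2-SVP in the gas phase.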